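Let us start with what stands on the reacting atoms in `[CH:1]#[N+:3][NH-:9]`. C1 carries one hydrogen and is joined by a triple bond to N3, which bears the positive formal charge. N3 is joined in turn to N9, which carries one hydrogen and the negative formal charge. The other partner is `O=[N+]([O-])c1cccc(C[C:8]#[CH:6])c1`. Its triple bond runs between C8 and C6. C6 is the terminal carbon and carries one hydrogen. C8 carries a methylene group, and that methylene group links it to a benzene ring with a nitro group in the meta position.

We write the whole step out as `[CH:1]#[N+:3][NH-:9].O=[N+]([O-])c1cccc(C[C:8]#[CH:6])c1>>O=[N+]([O-])c1cccc(C[c:8]2[cH:1][n:3][nH:9][cH:6]2)c1`. The step drawn here, read from left to right, is a 1,3-dipolar cycloaddition of a nitrile imine to an alkyne.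

As drawn, two bonds form: C1-C8 and N9-C6. C1 joins C8 and N9 joins C6, so a ring closes through N3. The product as drawn holds a five-membered ring with two neighbouring nitrogens. In the drawing, the hydrogen on N9 stays on N9, and the hydrogens on C1 and C6 stay on their carbons. C8 keeps the methylene group. On the right, C1-N3 and C8-C6 stand inside the ring, where the left side shows them as triple bonds. N3-N9 stands in that ring too.

We now walk the path from the left side to the right. For the energies on the board, here the level is B3LYP-D3(BJ)/def2-SVP in the gas phase, energies are told in electronic energy and a barrier is measured from the complex of the two partners, save where something else is named. For the bonds, by bond order is meant the Wiberg bond order in the IAO basis, by charge the IAO charge.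

We keep our eyes on two pairs of atoms, C1 with C8 and N9 with C6. In the calculation, once 3% of the stretch of the path in which the bonds change lies behind, the electronic energy at B3LYP-D3(BJ)/def2-SVP in the gas phase has come to 9.4 kcal/mol above the complex of the two partners; C1-C8 measures 2.60 Å (bond order 0.08), N9-C6 measures 2.57 Å (0.08).

Where along the way does the transition state lie? On the computed path, the transition state comes at 22% of the stretch of the path in which the bonds change.

How high is that saddle point? The climb comes out as a 13.0 kcal/mol barrier at B3LYP-D3(BJ)/def2-SVP in the gas phase, in electronic energy, above the complex of the two partners. Beside it stands a 13.9 kcal/mol barrier at ωB97M-V/def2-TZVP//B3LYP-D3(BJ)/def2-SVP in the gas phase, in electronic energy, above the complex of the two partners.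

How far have the two forming bonds come at the transition state? The two forming bonds have made 17% of their change in bond order at the transition state, on average: by that measure (under 40% early, over 60% late) it is early; where it lies on the way, in per cent of the stretch, is another measure.

Then we look again at C1-C8 and N9-C6. Once 98% of the stretch of the path in which the bonds change lies behind, the electronic energy at B3LYP-D3(BJ)/def2-SVP in the gas phase has come to 90.8 kcal/mol below the complex of the two partners; C1-C8 measures 1.45 Å (bond order 1.23), N9-C6 measures 1.46 Å (1.18).

Note that the point at 98% of that stretch is not the path's end: its energy stands 11.2 kcal/mol above the minimum at the product end of the path. For the step as drawn, the calculation gives a -102.0 kcal/mol reaction energy at B3LYP-D3(BJ)/def2-SVP in the gas phase, in electronic energy, between the minima at the two ends of the path.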